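What has to happen to the bonds in the step `CC(=O)[N-:6]/[N+:5](C)=[N:2]/C.C[C:3]([N+](=O)[O-])=[CH2:8]>>CC(=O)[N:6]1[N:5](C)[N:2](C)[C@:3](C)([N+](=O)[O-])[CH2:8]1`, and what does the calculation report for this step and its class?

N2-C3 and N6-C8 have to be made, while N2-N5 drops to a single bond and C3-C8 drops to a single bond. As drawn, from left to right, this step is a 1,3-dipolar cycloaddition of an azimine to an alkene.

On the left stands the azimine `C/[N:2]=[N+:5](\C)[N-:6]C(C)=O`, a chain of three nitrogens. N6 is its negatively charged end and carries an acetyl group; N5, the middle atom, is positively charged and carries a methyl group; N2, the opposite end, carries a methyl group and is double-bonded to N5. Its partner is the alkene `[CH2:8]=[C:3](C)[N+](=O)[O-]`, in which C3 carries a methyl group and a nitro group and C8 is a methylene end. On the right stands one molecule, `CC(=O)[N:6]1[CH2:8][C@@:3](C)([N+](=O)[O-])[N:2](C)[N:5]1C`. Its ring is five-membered, with three nitrogens and two carbons. The new N2-C3 bond joins the methyl-bearing end of the azimine to the nitro-bearing alkene carbon, and the new N6-C8 bond joins the acetyl-bearing end to the methylene carbon. N5 and N6 carry no formal charge in the product. C3 is a stereocentre there, with a methyl group, a nitro group, N2 and C8 as its four neighbours.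

By reaction energy is meant the difference between the separate, relaxed molecules of the two sides; all energies are electronic energies in the gas phase; both levels are run on one set of geometries, from B3LYP-D3(BJ)/def2-SVP. This step's reaction energy is -48.9 kcal/mol at B3LYP-D3(BJ)/def2-SVP and -37.5 kcal/mol at B3LYP-D3(BJ)/def2-TZVP; that is a shift of +11.4 kcal/mol. Among the 232 steps counted for this class, the shift has its median at +10.0 kcal/mol; +8.5 kcal/mol to +11.5 kcal/mol holds eight of ten; among those counted, this step lies inside that span. For a further step in this class, add 10.0 kcal/mol to the value at B3LYP-D3(BJ)/def2-SVP, and the result estimates that step's reaction energy at B3LYP-D3(BJ)/def2-TZVP, usually to within 1.5 kcal/mol, as far as that span reaches from the median; what the margin covers is the shift's spread among the counted steps, not the error of either level. Applied to this step, the rule turns -48.9 kcal/mol into -38.9 kcal/mol (plus 10.0 kcal/mol), where B3LYP-D3(BJ)/def2-TZVP gives -37.5 kcal/mol; the difference, 1.4 kcal/mol, is inside the margin.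

How often such an estimate holds was counted on some computed cases of the class; for further cases it may hold less often.

This step's reaction energy is better taken from ωB97M-V/def2-TZVP, which on the same geometries gives -49.9 kcal/mol.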